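A student asks: what can `[CH2:3]=[CH:7]C` and `[H]/N=[CH:2]/[O:9]C` do to each other, and how do the possibilities compare?

Let us begin with the drawings and take them slowly. In the alkene, C7 carries a methyl group and one hydrogen, H7, and it is double-bonded to the terminal carbon C3. In the second molecule the carbon C2 carries a hydrogen, a nitrogen joined to it by a double bond, and the oxygen O9, and O9 carries a methyl group. So the drawing puts a carbon-oxygen single bond on one molecule and, on the other, a carbon-carbon double bond with H7 on one of its carbons.

Two channels branch from this pair. Channel 2 is drawn as `C[CH:7]=[CH2:3].[H]/N=[CH:2]/[O:9]C>>[H]/N=[CH:2]/[CH:7](C)[CH2:3][O:9]C`. There C2-C7 forms, O9-C3 forms, C2-O9 breaks and C7-C3 drops to a single bond, and the product side is one molecule. Channel 1 is drawn as `C=[CH:7]C.[H]/N=[CH:2]/[O:9]C>>C[OH:9].[H]/N=[CH:2]/[C:7](=C)C`. There C2-C7 forms as well, O9-H7 forms, C7-H7 breaks and C2-O9 breaks, and the product side is two molecules, methanol and a second molecule that keeps the carbon-carbon double bond. In each channel the reacting atoms form a ring of four atoms at the transition state: C2, C7, C3 and O9 in channel 2, and C2, C7, H7 and O9 in channel 1.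

What would one expect from the structures alone? The forecaster reasoned that channel 1 would leave the carbon-carbon double bond in place. It reasoned that this bond would stand conjugated with the carbon-nitrogen double bond. The forecaster thought that the small hydrogen could sit bridging between C7 and O9. Channel 2 was thought to need a four-centre arrangement of heavy atoms with poor orbital phase matching. The forecaster expected that channel 1 would have the lower barrier, and it guessed a size for the gap between the two.

For the energies, the level is B3LYP-D3/TZVP in the gas phase and the energies are given in electronic energy, unless something else is named; a barrier is counted from the separate reactants, each as the data set optimised it on its own. The energies are the RGD1 data set's own, at B3LYP-D3/TZVP; the set assigned each saddle point to its reaction with a trained classifier and reports no path followed from any of them at a DFT level; bond orders and charges are ours, at B3LYP-D3(BJ)/def2-SVP on the data set's geometries. On the two barriers: the blind forecast that channel 1 would have the lower barrier does not hold: the barrier in electronic energy at B3LYP-D3/TZVP in the gas phase (above the separate reactants, each as the data set optimised it on its own) on channel 1, 79.3 kcal/mol, is higher than that on channel 2, 63.5 kcal/mol. The blind forecast of 7.0 kcal/mol for the gap by which channel 1 would lie below the other, both barriers taken in electronic energy at B3LYP-D3/TZVP in the gas phase (above the separate reactants, each as the data set optimised it on its own), came out 22.8 kcal/mol too large.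

Channel 2 has the lower barrier of the two channels told here, and the barrier in electronic energy at B3LYP-D3/TZVP in the gas phase (above the separate reactants, each as the data set optimised it on its own) of channel 2 lies 15.8 kcal/mol below that of channel 1. The two product sides can also be set beside each other: the reaction energy in electronic energy at B3LYP-D3/TZVP in the gas phase (between the molecules of the two sides, each as the data set optimised it on its own) on channel 2, -10.9 kcal/mol, is lower than that on channel 1, 0.9 kcal/mol.

Now, what do the saddle points themselves look like? By bond order is meant the Wiberg bond order in the IAO basis, by charge the IAO charge, at B3LYP-D3(BJ)/def2-SVP on the data set's geometries. The transition state is central in both channels.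

Take channel 2. Its ring shows C2-C7 at 1.86 Å and O9-C3 at 1.88 Å and C2-O9 at 1.59 Å at the transition state of channel 2. Look at the two bonds at O9: O9-C3 at the transition state of channel 2, 1.88 Å, is longer than C2-O9, 1.59 Å.

Channel 1 carries H7 in its ring, and there the picture has C2-C7 at 1.96 Å and O9-H7 at 1.20 Å and C7-H7 at 1.40 Å and C2-O9 at 1.71 Å at the transition state of channel 1. What can be said of how far these bonds have come? At the transition state of channel 1, C7-H7 is further along than C2-C7, and O9-H7 and C2-O9 are about equally far along at the transition state of channel 1. At the oxygen itself the calculation has -0.41 e on O9 at the transition state of channel 1 and -0.35 e on O9 at the transition state of channel 2.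

C2-C7 forms in both channels, which invites a direct comparison. C2-C7 at the transition state of channel 2, 1.86 Å, is shorter than that bond at the transition state of channel 1, 1.96 Å. Does the C2-C7 distance at the transition state go along with the barrier here? In this pair the lower barrier in electronic energy at B3LYP-D3/TZVP in the gas phase goes with the shorter C2-C7 distance at the transition state.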